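Start with what hangs on the reacting atoms. One partner is `C=C[C:5]#[N+:2][O-:8]`: a vinyl group sits on C5, C5 is joined to N2, and N2 carries O8, the atom with the formal negative charge. The other partner is `COB(OC)[C:9]#[CH:7]`: a triple bond between C9 and C7, with the boron and its two methoxy groups on C9 and a plain hydrogen on C7. So C5 and O8, the two ends of the first partner, each have to find a carbon of the alkyne, and there are two ways to do that.

One way joins C5 to the boron-bearing C9 and O8 to C7: `C=C[C:5]#[N+:2][O-:8].COB(OC)[C:9]#[CH:7]>>C=C[c:5]1[n:2][o:8][cH:7][c:9]1B(OC)OC`. This is the substituted carbon at carbon path, and it ends in `C=C[c:5]1[n:2][o:8][cH:7][c:9]1B(OC)OC`, with boron on the ring carbon between C5 and C7. The other way joins C5 to C7 and O8 to C9: `C=C[C:5]#[N+:2][O-:8].COB(OC)[C:9]#[CH:7]>>C=C[c:5]1[n:2][o:8][c:9](B(OC)OC)[cH:7]1`. This is the substituted carbon at oxygen path, and it ends in `C=C[c:5]1[cH:7][c:9](B(OC)OC)[o:8][n:2]1`, with boron on the ring carbon beside O8. Either way two new bonds form and a ring of five atoms closes. The vinyl group stays on C5 in both products, and the boron lands in a different place.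

The forecaster reasoned that the empty p orbital on boron would make the alkyne an electron-poor partner. It reasoned that the lowest empty orbital of the alkyne would be largest on C7, the carbon remote from boron. The forecaster expected that O8 would pair with C7 and that C5 would pair with C9. The forecaster argued that boron should also help by taking up negative charge building on C9. The forecaster judged that the space taken by the vinyl group on C5 would pull the other way only weakly. The forecaster expected that the path forming C5-C9 and O8-C7 would have the lower barrier.

Unless something else is named, an energy here is an electronic energy at ωB97M-V/def2-TZVP on geometries from B3LYP-D3(BJ)/def2-SVP in the gas phase and a barrier is counted from the separated molecules. As for the two barriers, the blind forecast that the substituted carbon at carbon path would have the lower barrier does not hold: the barrier in electronic energy above the separated molecules at ωB97M-V/def2-TZVP//B3LYP-D3(BJ)/def2-SVP in the gas phase on the substituted carbon at carbon path, 12.8 kcal/mol, and that on the substituted carbon at oxygen path, 12.3 kcal/mol, are about the same. Counted as a gap, the barrier in electronic energy above the separated molecules at ωB97M-V/def2-TZVP//B3LYP-D3(BJ)/def2-SVP in the gas phase of the substituted carbon at oxygen path and that of the substituted carbon at carbon path lie 0.5 kcal/mol apart, which counts as about the same. The substituted carbon at oxygen path and the substituted carbon at carbon path lie too close to name a winner.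

What do the two transition states look like? In each, the reacting atoms form a ring of five atoms, and a chemist wants to know how far each new bond has got at the top of the climb. Bond orders are Wiberg bond orders in the IAO basis, at B3LYP-D3(BJ)/def2-SVP. The transition state is early in both paths.

Take the substituted carbon at carbon path. There, C5-C9 stands at 21% of its change in bond order at the transition state of the substituted carbon at carbon path, and O8-C7 stands at 20% of its change in bond order. Read side by side, C5-C9 and O8-C7 are about equally far along at the transition state of the substituted carbon at carbon path. For the pair, the two forming bonds have made 21% of their change in bond order on average at the transition state of the substituted carbon at carbon path.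

Now the substituted carbon at oxygen path, with its other pairing of atoms. Here C5-C7 stands at 24% of its change in bond order at the transition state of the substituted carbon at oxygen path, and O8-C9 stands at 13% of its change in bond order. For this pair, the two forming bonds have made 18% of their change in bond order on average.

Setting the two structures beside each other, the mean share of their change in bond order that the two forming bonds have made at the transition state of the substituted carbon at carbon path, 21%, and that at the transition state of the substituted carbon at oxygen path, 18%, are about the same. The other number for the pair of new bonds is the synchronicity. The synchronicity at the transition state of the substituted carbon at carbon path, 0.96, is larger than that at the transition state of the substituted carbon at oxygen path, 0.71.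

Each path ends in its finished ring. For the two products, the reaction energy in electronic energy between the separate, relaxed molecules of the two sides at ωB97M-V/def2-TZVP//B3LYP-D3(BJ)/def2-SVP in the gas phase on the substituted carbon at oxygen path, -80.8 kcal/mol, is lower than that on the substituted carbon at carbon path, -79.6 kcal/mol.

One further pair of barrier numbers remains for the same two transition states. The barrier in electronic energy above the separated molecules at B3LYP-D3(BJ)/def2-SVP in the gas phase on the substituted carbon at carbon path, 8.8 kcal/mol, is higher than that on the substituted carbon at oxygen path, 6.9 kcal/mol.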